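Where between its two ends does this step put its saddle point, and how high does that point stand?

The step as drawn is `C[B@H-:7](Cc1ccccc1)[N+:8](C)=[CH2:4]>>C[B:7](Cc1ccccc1)[N:8](C)[CH3:4]`. As drawn, from left to right, this step is a hydride shift from boron to carbon in the Lewis adduct of a borane and an imine. The step starts from the Lewis adduct of the borane and the imine, and the B-N bond stays; the saddle point and the path are computed here for that adduct alone, in the gas phase.

Which bonds have to change? Comparing the two sides, one bond forms and one breaks: H7-C4 forms and B7-H7 breaks. C4-N8, drawn double on the left, drops to a single bond on the right.

Which groups sit on the reacting atoms? B7 carries a formal negative charge, and beside H7 and N8 it holds a methyl group and a benzyl group. N8 carries a formal positive charge and a methyl group, and C4 is its methylene end. On the right, C4 has become a second methyl group on N8, and both formal charges are gone.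

How long are the two bonds at the saddle point? The optimised structure, with a single imaginary frequency of 348i cm-1, has H7-C4 at 1.92 Å and B7-H7 at 1.27 Å at the transition state. The ends of the path give B7-H7 measuring 1.23 Å at the reactant end of the path and H7-C4 measuring 1.09 Å at the product end of the path. How is the motion in the imaginary mode shared between these two bonds? Of the stretching of the two forming and breaking bonds in the imaginary mode, H7-C4 makes up 98%.

How far have the bonds come in their order? Charges are IAO charges and bond orders are Wiberg bond orders in the IAO basis, at B3LYP-D3(BJ)/def2-SVP. The saddle point has a bond order of 0.11 for H7-C4 at the transition state and a bond order of 0.76 for B7-H7. On average the two forming and breaking bonds stand at 15% of their change in bond order. What of the two bonds at N8? The same structure holds a bond order of 1.52 for C4-N8 and a bond order of 0.59 for B7-N8.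

Where does that place the saddle point between the two ends? The transition state is early, and along the path the bonds change in one stage.

Does charge travel with the hydrogen? The calculation has H7 with a charge of -0.05 e at the reactant end of the path and H7 with a charge of -0.01 e at the transition state. For C4, the atom that takes up H7, the pair is C4 with a charge of -0.06 e at the reactant end of the path and C4 with a charge of 0.01 e at the transition state.

How high is the saddle point? The setting, unless another is named: electronic energy, ωB97M-V/def2-TZVP//B3LYP-D3(BJ)/def2-SVP, the gas phase, with a barrier measured from the minimum at the reactant end of the path. In the calculation the climb comes out as a barrier of 28.9 kcal/mol in electronic energy above the minimum at the reactant end of the path at ωB97M-V/def2-TZVP//B3LYP-D3(BJ)/def2-SVP in the gas phase. Where does the step end? It closes with a reaction energy of -30.0 kcal/mol in electronic energy between the minima at the two ends of the path at ωB97M-V/def2-TZVP//B3LYP-D3(BJ)/def2-SVP in the gas phase.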